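Let us put the molecule on the board, `Clc1ccccc1[C:9]([S:7][CH2:4][CH:2]=[CH2:6])=[CH2:1]`, and look at what sits around the atoms that will react. C9 carries an ortho-chlorophenyl ring, with the chlorine on the ring carbon next to the one joined to C9. C9 is also doubly bonded to the methylene C1 and singly bonded to the sulfur S7. On the far side of S7 hangs an allyl group: the methylene C4, then C2, then the terminal methylene C6, doubly bonded to C2. Reading along the chain from C1 through C9, S7, C4 and C2 to C6, we have six atoms with a double bond at either end.

Now the change as drawn: `Clc1ccccc1[C:9]([S:7][CH2:4][CH:2]=[CH2:6])=[CH2:1]>>Clc1ccccc1[C:9](=[S:7])[CH2:1][CH2:6][CH:2]=[CH2:4]`. C1-C6 forms and S7-C4 breaks. C9-S7 rises to a double bond and C1-C9 drops to a single bond. On the allyl side, C4-C2 rises to a double bond and C2-C6 drops to a single bond. The product, `C=CCCC(=S)c1ccccc1Cl`, is a thioketone.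

The two paths share this bond change. What tells them apart is the shape of the transition state, where the reacting atoms form a ring of six atoms. On the boat path they lie roughly as in the boat form of cyclohexane, and on the chair path roughly as in its chair form.

What would one expect from the drawing alone? The forecaster reasoned that the boat would push C2 toward C9 and its aryl ring. The forecaster thought that the boat would also suffer eclipsing at the partially bonded ends. The forecaster expected that the chair path would have the lower barrier. The forecaster argued that the long carbon-sulfur bonds would weaken the cross-ring contacts in the boat and compress the gap. The forecaster reasoned that the aryl ring on C9 should push the gap back up somewhat. The forecaster judged that these two opposing effects would fix the size of the gap.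

Now the energies: here the level is ωB97M-V/def2-TZVP//B3LYP-D3(BJ)/def2-SVP in the gas phase, energies are told in electronic energy and a barrier is measured from the reactant at its lowest located minimum, save where something else is named. The blind forecast that the chair path would have the lower barrier holds: the barrier in electronic energy above the reactant at its lowest located minimum at ωB97M-V/def2-TZVP//B3LYP-D3(BJ)/def2-SVP in the gas phase on the boat path, 30.9 kcal/mol, is higher than that on the chair path, 25.6 kcal/mol. As for the size of the gap, the blind forecast of 4.0 kcal/mol for the gap by which the chair path would lie below the other, both barriers taken in electronic energy above the reactant at its lowest located minimum at ωB97M-V/def2-TZVP//B3LYP-D3(BJ)/def2-SVP in the gas phase, came out 1.3 kcal/mol too small, which counts as a hit.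

Let us walk each path to its saddle point. For the bonds we follow, the bond orders are of Wiberg's kind, in the IAO basis, at B3LYP-D3(BJ)/def2-SVP. The boat saddle point has C1-C6 at 2.20 Å and S7-C4 at 2.41 Å at the boat transition state. Beside those lengths we write down a synchronicity of 0.81 at the boat transition state. Turning to the chair, the saddle point has C1-C6 at 2.12 Å and S7-C4 at 2.30 Å at the chair transition state. Next to them goes a synchronicity of 0.95 at the chair transition state. S7-C4 and C1-C6 are about equally far along at the chair transition state.

How far along are the two bonds on each path? The mean share of their change in bond order that the two forming and breaking bonds have made at the boat transition state, 48%, and that at the chair transition state, 46%, are about the same. As for the position along the path, the transition state is central in both paths.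

Let us put the two barriers side by side: the barrier in electronic energy above the reactant at its lowest located minimum at ωB97M-V/def2-TZVP//B3LYP-D3(BJ)/def2-SVP in the gas phase of the chair path lies 5.3 kcal/mol below that of the boat path. The chair path is favoured over the boat path, of the paths computed. Taking the pair once more, the barrier in electronic energy above the reactant at its lowest located minimum at B3LYP-D3(BJ)/def2-SVP in the gas phase on the chair path, 19.3 kcal/mol, is lower than that on the boat path, 23.4 kcal/mol. Both paths end in the same thioketone, and the reaction energy in electronic energy between the reactant and the product, each at its lowest located minimum at ωB97M-V/def2-TZVP//B3LYP-D3(BJ)/def2-SVP in the gas phase on the boat path, -2.8 kcal/mol, and that on the chair path, -3.2 kcal/mol, are about the same.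

Now the forming bond. Does the C1-C6 distance at the transition state go along with the barrier here?

In this pair the lower barrier in electronic energy above the reactant at its lowest located minimum at ωB97M-V/def2-TZVP//B3LYP-D3(BJ)/def2-SVP in the gas phase goes with the shorter C1-C6 distance at the transition state.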